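The groups at the reacting atoms can be read off the reaction as drawn: `CC[C:9]#[N+:2][O-:1].O=C1C=C(Cl)C(=O)[CH:7]=[CH:5]1>>CC[C:9]1=[N:2][O:1][C@@H:7]2C(=O)C(Cl)=CC(=O)[C@H:5]12`. The step drawn here, read from left to right, is a 1,3-dipolar cycloaddition of a nitrile oxide to an alkene. The nitrile oxide `CC[C:9]#[N+:2][O-:1]` is propanenitrile oxide, a chain of three atoms, C9, N2 and O1, with a formal positive charge on N2 and a formal negative charge on O1. C9 is triply bonded to N2 and carries an ethyl group as its one substituent, while O1 is terminal and bears nothing else. The alkene partner `O=C1[CH:5]=[CH:7]C(=O)C(Cl)=C1` is a chlorinated benzoquinone: a six-membered ring with two carbonyl groups opposite each other and a carbon-carbon double bond on each side between them. The double bond that reacts is C5-C7. Each of its carbons bears one hydrogen and is bonded to a carbonyl carbon. The carbonyl group beside C7 has the chlorine-bearing carbon as its other ring neighbour, and the carbonyl group beside C5 has the hydrogen-bearing carbon of the second double bond. That second double bond, with its chlorine, stands unchanged in the product. Two bonds form, C9-C5 and O1-C7; C9-N2 passes from a triple to a double bond, and C5-C7 drops to a single bond. The product has a new five-membered ring of C9, N2, O1, C7 and C5, fused to the six-membered ring through C5-C7 and free of formal charges. C9 now bears the ethyl group and C5, C7 bears O1 and its hydrogen, and C5 bears C9 and its hydrogen, with C5 and C7 drawn as defined stereocentres. Electronic energies in the gas phase, barriers from the complex of the two partners; both levels on geometries from B3LYP-D3(BJ)/def2-SVP. From the separated molecules this step's barrier at B3LYP-D3(BJ)/def2-SVP reads 1.9 kcal/mol; they first bind to a complex 11.6 kcal/mol below them, and from that complex the barriers here are counted. Keep basis-set superposition in mind: with a double-zeta basis, partners that sit close use each other's basis functions, so the complex and the saddle point both come out a few kcal/mol too low relative to the separated molecules. This step's barrier reads 13.5 kcal/mol at B3LYP-D3(BJ)/def2-SVP and 15.6 kcal/mol at ωB97M-V/def2-TZVP, a move by +2.1 kcal/mol. In its class, 1,474 steps computed alike, the same change comes to +2.7 kcal/mol in the median and to between +1.7 kcal/mol and +3.5 kcal/mol in eight of ten: this step lies inside that span. A next step of this class computed alike: its barrier at B3LYP-D3(BJ)/def2-SVP plus the class's median, give or take 1.0 kcal/mol, is what to expect at ωB97M-V/def2-TZVP: it held in eight of ten or more of these steps. For this step the sum is 16.2 kcal/mol and the barrier at ωB97M-V/def2-TZVP 15.6 kcal/mol: 0.6 kcal/mol apart, within the allowance; without the median added the miss is 2.1 kcal/mol; this step is one of the 1,474 steps counted.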